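Where along its path does the saddle point of this step lie, and how does that compare with other steps of its class?

Let us take the drawing slowly and begin with the groups at the reacting atoms: `CC[C@@H]1[C@@H](C=O)[C@H:4]2[N:7]=[N:9][C@:2]1(C)[N:1]=[N:6]2>>CC[C@@H]1[C@@H](C=O)[CH:4]=[N:7][N:9]=[C:2]1C.[N:6]#[N:1]`. C2 carries a methyl group. Its four neighbours are that methyl carbon, N1, N9 and a ring carbon bearing an ethyl group. C4 carries a hydrogen. Its four neighbours are that hydrogen, N6, N7 and a ring carbon bearing an aldehyde group. The carbon with the ethyl group and the carbon with the aldehyde group are bonded to each other, and each of them also carries a hydrogen. The ethyl and aldehyde groups therefore sit next to the reacting atoms, one on each side, and the methyl group sits directly on one of them.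

Now look at the skeleton of the reactant, `CC[C@@H]1[C@@H](C=O)[C@H:4]2[N:7]=[N:9][C@:2]1(C)[N:1]=[N:6]2`. C2 and C4 are its two bridgeheads, and three bridges of two atoms each join them: N1 and N6, N7 and N9, and the two substituted carbons. N1-N6 is drawn as a double bond, and so is N7-N9.

The step drawn here, read from left to right, is a retro-Diels-Alder loss of dinitrogen from the bicyclic adduct of an azine and an alkene.

Here is what happens to those atoms. C2-N1 breaks and N6-C4 breaks, so two bonds are lost, and both tie the same bridge to the bridgeheads. That bridge leaves as the small molecule `[N:6]#[N:1]`, in which N1-N6 is a triple bond. The other product, `CC[C@H]1[C:2](C)=[N:9][N:7]=[CH:4][C@@H]1C=O`, is a six-membered ring. Its ring atoms are C2, N9, N7, C4 and the two substituted carbons. Within that ring, C2-N9 rises to a double bond, C4-N7 rises to a double bond, and N7-N9 drops to a single bond. The methyl group stays on C2, which now has three neighbours, and the hydrogen stays on C4, which also has three. The ethyl and aldehyde groups stay on their own carbons, and the drawing shows those two carbons still bonded to each other and to C2 and C4 respectively.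

At B3LYP-D3(BJ)/def2-SVP in the gas phase: electronic energies, counted from the minimum at the reactant end of the path; a bond's progress is the share made of its change in Wiberg bond order between the path's two ends. The step has a barrier of 9.7 kcal/mol and a reaction energy of -32.3 kcal/mol. At the saddle point C2-N1 measures 1.82 Å (bond order 0.55) and N6-C4 measures 1.80 Å (bond order 0.57). There the two breaking bonds have come 42% of their way on the mean; in its class, 376 steps computed alike, the median is 39% and eight of ten lie between 36% and 42%: this step lies at the upper edge of that span, within a point of its end. Of these steps the half with a reaction energy of -35.3 kcal/mol or under has its saddle points at a median of 38%, the other half at 39%: within a point of each other: in this class the two halves do not part; this step is of the less downhill half. Three classes, computed alike and ordered by their median reaction energies, each with that median and, behind it, the median of how far the bonds have come at its saddle points: this step's own class, 376 steps: -35.3 kcal/mol, 39%; 227 steps of the kind a 1,3-dipolar cycloaddition of an azimine to an alkene: -29.2 kcal/mol, 38%; 35 steps of the kind a 1,5-shift of an acyl group from oxygen to nitrogen: -6.4 kcal/mol, 37%. Within 3 points of the median of this step's class: there lie eight of ten or more of its steps, and so much a next step of the class has to allow for.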